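Groups on and next to the reacting atoms come straight off the drawing, so that is where I start: `COC(=O)c1ccc([C:9]2=[C:10](Cl)[C:1](=[O:8])[C:6](=[O:7])[O:5]2)cc1>>COC(=O)c1ccc([C:9]([C:10](Cl)=[C:1]=[O:8])=[O:5])cc1.[C-:6]#[O+:7]`. As drawn, from left to right, this step is a loss of carbon monoxide from a furan-2,3-dione to an alpha-oxoketene.

The reactant has one five-membered ring of four carbons and one oxygen, running C9, C10, C1, C6, O5 and back to C9. C9 carries the aryl group, a benzene ring with a methyl ester group para to the point of attachment; no bond of that ester group changes here. C9 is also bonded to the ring oxygen O5 and double-bonded to C10. C10 carries the chlorine and is single-bonded to C1. C1 is a ring ketone carbon with O8 as its carbonyl oxygen. C6 is bonded to C1 and O5 and has O7 as its carbonyl oxygen, which puts the two carbonyl groups on neighbouring ring atoms and makes C6 and O5 the ester linkage of the ring. None of the ring atoms bears a hydrogen.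

Now the changes. Two bonds break, O5-C6 and C6-C1, and both belong to C6, which leaves the ring with O7 as carbon monoxide. C6-O7 rises to a triple bond in that small molecule. The ring is open in the product. O5 stays on C9, and O5-C9 rises to a double bond, so C9 is now a ketone carbon bearing the aryl group. C10-C9 drops to a single bond. C1-C10 rises to a double bond, and C10 keeps its chlorine. C1 now bears just C10 and O8, with two double bonds: the ketene unit. C1-O8 is drawn double on both sides of the arrow.

Barriers from the reactant at its lowest located minimum, in electronic energy, in the gas phase, on geometries optimised at B3LYP-D3(BJ)/def2-SVP. From B3LYP-D3(BJ)/def2-SVP to ωB97M-V/def2-TZVP this step's barrier goes from 35.1 kcal/mol to 32.7 kcal/mol: by -2.4 kcal/mol. Among the 219 steps of its class computed alike the median move is -0.5 kcal/mol; between -2.4 kcal/mol and +0.3 kcal/mol lie eight of ten: this step lies at the lower edge of that span. The class's median move, -0.5 kcal/mol, is small: what counts on a next step of this class computed alike is the allowance: the barrier at B3LYP-D3(BJ)/def2-SVP with the median added came within 1.9 kcal/mol of the barrier at ωB97M-V/def2-TZVP in eight of ten or more of these steps. This step's own sum, 34.6 kcal/mol, misses its barrier at ωB97M-V/def2-TZVP by 1.9 kcal/mol: within the allowance.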